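The same two molecules start both paths: `[CH:9]#[N+:7][S-:1]` and the alkene `C[C:5](C)=[CH:8]C1CCC1`. The smaller molecule is a chain of three atoms. C9 carries one hydrogen and is triple-bonded to N7, N7 bears a plus charge, and S1 at the far end bears a minus charge. In the alkene, C5 carries two methyl groups, C8 carries a hydrogen and the cyclobutyl ring, and a double bond joins C5 and C8.

C9 and S1 are the ends of the chain, and each has to bond to one alkene carbon. That can happen in two ways. One is drawn as `[CH:9]#[N+:7][S-:1].C[C:5](C)=[CH:8]C1CCC1>>C[C:5]1(C)[S:1][N:7]=[CH:9][C@@H:8]1C1CCC1`: C9-C8 forms, S1-C5 forms, and the product is `CC1(C)SN=C[C@@H]1C1CCC1`. This is the path with the methyl-bearing carbon at sulfur. The other is drawn as `[CH:9]#[N+:7][S-:1].C[C:5](C)=[CH:8]C1CCC1>>C[C:5]1(C)[CH:9]=[N:7][S:1][C@H:8]1C1CCC1`: C9-C5 forms, S1-C8 forms, and the product is `C[C:5]1(C)[CH:9]=[N:7][S:1][C@H:8]1C1CCC1`. This is the path with the methyl-bearing carbon at carbon. Each product is a five-membered ring. In both rings, C5-C8 drops to a single bond and N7 is double-bonded to C9, while the cyclobutyl ring stays on C8 and the two methyl groups stay on C5.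

That leaves three open questions. How long are the new bonds at each transition state? How high is each barrier? Does the calculation separate the two paths?

Take the path with the methyl-bearing carbon at sulfur. Its optimised saddle point has C9-C8 at 2.20 Å and S1-C5 at 2.96 Å at the transition state of the methyl-bearing carbon at sulfur path. The rival saddle point has C9-C5 at 2.22 Å and S1-C8 at 2.91 Å at the transition state of the methyl-bearing carbon at carbon path.

Now the heights. The level is ωB97M-V/def2-TZVP//B3LYP-D3(BJ)/def2-SVP in the gas phase and the energies are given in electronic energy, unless something else is named; a barrier is counted from the separated molecules. The barrier in electronic energy above the separated molecules at ωB97M-V/def2-TZVP//B3LYP-D3(BJ)/def2-SVP in the gas phase on the methyl-bearing carbon at carbon path, 10.3 kcal/mol, and that on the methyl-bearing carbon at sulfur path, 10.5 kcal/mol, are about the same. Put as one gap, the barrier in electronic energy above the separated molecules at ωB97M-V/def2-TZVP//B3LYP-D3(BJ)/def2-SVP in the gas phase of the methyl-bearing carbon at sulfur path and that of the methyl-bearing carbon at carbon path lie 0.2 kcal/mol apart, which counts as about the same. As for the fork itself, the methyl-bearing carbon at carbon path and the methyl-bearing carbon at sulfur path lie too close to name a winner.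

Where do the two saddle points stand along the way from the starting molecules to the ring? The transition state is early in both paths.

Next, the charges on the reacting atoms. The charges are IAO charges and the bond orders are of Wiberg's kind, in the IAO basis, at B3LYP-D3(BJ)/def2-SVP. For the two ends of the chain, the two paths are about the same in the charge on C9 and the charge on S1, all at the transition state. That leaves the alkene carbons. Where C9 meets C8, the calculation has -0.17 e on C8 at the transition state of the methyl-bearing carbon at sulfur path and 0.06 e on C5. Where C9 meets C5, the computed structure carries -0.12 e on C8 at the transition state of the methyl-bearing carbon at carbon path and 0.00 e on C5.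

What of the two ring products? The reaction energy in electronic energy between the separate, relaxed molecules of the two sides at ωB97M-V/def2-TZVP//B3LYP-D3(BJ)/def2-SVP in the gas phase on the methyl-bearing carbon at carbon path, -53.3 kcal/mol, and that on the methyl-bearing carbon at sulfur path, -52.8 kcal/mol, are about the same.

A second pair of barriers comes from the method behind the geometries: the barrier in electronic energy above the separated molecules at B3LYP-D3(BJ)/def2-SVP in the gas phase on the methyl-bearing carbon at carbon path, 5.3 kcal/mol, and that on the methyl-bearing carbon at sulfur path, 5.3 kcal/mol, are about the same.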